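`N/[N:2]=[CH:9]/[CH2:3][CH:1]=O`

An amino group on N2 and a formyl group on C3 are the groups that stand at the reacting atoms of `N/[N:2]=[CH:9]/[CH2:3][CH:1]=O>>N[N:2]([CH:1]=O)[CH:9]=[CH2:3]`. What changes in this step is this: a carbon-nitrogen bond forms, a carbon-carbon bond breaks, a carbon-carbon single bond becomes a double bond and a carbon-nitrogen double bond becomes a single bond; the class of this step holds steps that start from one molecule, taken from a public data set and computed anew, that share one pattern of such changes with it. In the steps of one class the same bonds change and the same ones share an atom; the members have at most 10 non-hydrogen atoms. The reactant is a hydrazone and carries no formal charge. N2 has two neighbours as drawn: the amino nitrogen and C9, to which it is double-bonded. C9 bears one hydrogen and is joined to the methylene carbon C3, which bears two hydrogens. C3 is joined to C1, the carbon of the formyl group, with its double-bonded oxygen and its one hydrogen. Along the chain, C1 and N2 are separated by two atoms, C3 and C9. C1 exchanges one neighbour for another: the C3-C1 bond breaks and the new C1-N2 bond forms. Along the chain, C3-C9 rises to a double bond and C9-N2 drops to a single bond. At the saddle point, C1, N2, C9 and C3 form a ring of four atoms. The product is a formamide: N2 now bears the formyl group, the amino group and a vinyl group attached through C9, and C3 is the terminal methylene carbon of that vinyl group. One level throughout, B3LYP-D3(BJ)/def2-SVP, gas phase, geometries and harmonic frequencies included; in this class one molecule passes through the saddle point; each barrier is taken from the minimum at the reactant end of the path. The zero-point energy is the vibrational energy left at absolute zero; the saddle point's share less the starting point's is added to the electronic barrier. The electronic barrier of this step, 44.3 kcal/mol, becomes 43.5 kcal/mol with zero-point energy: the correction amounts to -0.8 kcal/mol. 281 of this class's steps give a median correction of -2.1 kcal/mol; their middle four fifths span -3.2 kcal/mol to -1.4 kcal/mol; the step told here lies over that range. With 2.1 kcal/mol taken off, the electronic barrier met the barrier with zero-point energy within 1.1 kcal/mol in at least four of five counted steps; the same serves for a further step of the class. On this step the rule predicts 42.2 kcal/mol, the calculation finds 43.5 kcal/mol, 1.3 kcal/mol away, outside the margin.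

How often such an estimate holds was counted on some computed cases of the class; for further cases it may hold less often.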